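`C1COC([C@H:8]([CH:7]=[CH2:6])[O:5][C:1]#[N:2])O1`

C8 of the reactant `[CH2:6]=[CH:7][C@H:8]([O:5][C:1]#[N:2])C1OCCO1` carries four groups: a hydrogen, a vinyl group, the oxygen O5, and a dioxolane ring attached through its acetal carbon, the carbon between the two ring oxygens. C8 is the one stereocentre of the molecule. The vinyl group consists of C7, which is bonded to C8 and bears one hydrogen, and the terminal methylene C6, which is doubly bonded to C7. O5 links C8 to C1, and C1 is triply bonded to the terminal nitrogen N2, so O5 bears a cyano group. The dioxolane is a ring of five atoms, two oxygens and three carbons, and its two methylene carbons bridge the oxygens. The atoms N2, C1, O5, C8, C7 and C6 make up an open chain in the reactant, with N2 and C6 as its unbonded ends. At the transition state these six atoms form a ring. In this step, N2-C6 forms at the methylene end of the vinyl group and O5-C8 breaks at the stereocentre. C1-O5 rises to a double bond, and N2-C1 loses one of its three bonds to become a double bond. C8-C7 rises to a double bond, and C7-C6 drops to a single bond. The product is `[O:5]=[C:1]=[N:2][CH2:6]/[CH:7]=[CH:8]\C1OCCO1`. In it, C6 is a methylene group between C7 and N2, and N2, C1 and O5 make up an isocyanate group with O5 at its end. The dioxolane ring stays on C8, which now carries that ring, one hydrogen and the double bond to C7. As drawn, this double bond has the (Z) form, with the dioxolane ring on C8 and the methylene C6 on C7 on the same side.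
For this reaction's class there is a card, counted over 48 reactions that we computed ourselves; as drawn, each is a [3,3]-sigmatropic rearrangement of an allylic cyanate or thiocyanate to an isocyanate or isothiocyanate, and each has a path that joins its two ends; all of them are computed here along the path that forms the new stereogenic double bond in the (Z) form, and start from an allyl cyanate or allyl thiocyanate. The level is ωB97M-V/def2-TZVP//B3LYP-D3(BJ)/def2-SVP in the gas phase, the energies are electronic, and a barrier counts from the minimum at the reactant end of the path. On the card the middle eight tenths of the barriers run from 14.2 kcal/mol to 19.8 kcal/mol, around a median of 17.6 kcal/mol. How far such an estimate carries, the members show: left out in turn and given the median of the others, they are missed by 2.0 kcal/mol on the mean; for 67% of them the estimate lies within two kcal/mol. Made without this reaction, the estimate is 17.6 kcal/mol. Calculated, the barrier is 19.7 kcal/mol. Among the card's barriers this one lies at the upper edge of the span that holds eight of ten. The estimate is 2.1 kcal/mol too low; this miss is about as large as the card's mean error, 2.0 kcal/mol. At the saddle point, N2-C6: between 2.40 Å and 2.65 Å in eight of ten of the card's reactions, 2.56 Å by the card's estimate, 2.40 Å in the calculation; O5-C8: between 1.97 Å and 2.13 Å in eight of ten of the card's reactions, 2.05 Å by the card's estimate, 2.04 Å in the calculation. Judged by how far the bond changes have come, the transition state is central.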